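The two reactions are drawn as `CC(C)O/[CH:2]=[CH:7]\[CH2:3][O:8][C:6]#[N:9]>>CC(C)O[C@@H:2]([CH:7]=[CH2:3])[N:9]=[C:6]=[O:8]` and `c1cc(/[CH:2]=[CH:7]\[CH2:3][O:8][C:6]#[N:9])co1>>c1cc([C@@H:2]([N:9]=[C:6]=[O:8])[CH:7]=[CH2:3])co1`. Both start from the same chain: C2 and C7 are joined by a double bond, C7 carries the methylene carbon C3, and C3 is bound through O8 to a cyano group made of C6 and N9. The one difference is the group on C2. The isopropoxy group is attached there through its oxygen, and the 3-furyl group through a ring carbon. As drawn, N9-C2 forms and O8-C3 breaks in the same step, while C7-C2 drops to a single bond, C3-C7 rises to a double bond, C6-O8 rises to a double bond and C6-N9 drops from a triple to a double bond. The new bond to nitrogen therefore lands on the very carbon that carries the varied group.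

The forecaster reasoned that the allyl fragment would carry partial positive charge over C3 and C2 at the transition state. It reasoned that a group on C2 able to donate electron density should stabilise that charge. The forecaster expected the lone pairs of the isopropoxy oxygen to push directly into C2. It judged that the 3-furyl group would stabilise the charge more weakly through its carbon framework. The forecaster thought that conjugation lost from the reactant would offset part of the isopropoxy advantage. It concluded that the isopropoxy member would have the lower barrier, and it guessed a figure for the gap.

Energies are given in electronic energy at ωB97M-V/def2-TZVP//B3LYP-D3(BJ)/def2-SVP in the gas phase and a barrier is counted from the reactant at its lowest located minimum, unless something else is named. On the direction of the effect, the blind forecast that the isopropoxy member would have the lower barrier holds: the barrier in electronic energy above the reactant at its lowest located minimum at ωB97M-V/def2-TZVP//B3LYP-D3(BJ)/def2-SVP in the gas phase for the 3-furyl member, 19.4 kcal/mol, is higher than that for the isopropoxy member, 13.1 kcal/mol. The blind forecast of 3.0 kcal/mol for the gap by which the isopropoxy member would lie below the other, both barriers taken in electronic energy above the reactant at its lowest located minimum at ωB97M-V/def2-TZVP//B3LYP-D3(BJ)/def2-SVP in the gas phase, came out 3.3 kcal/mol too small. In the calculation, the barrier in electronic energy above the reactant at its lowest located minimum at ωB97M-V/def2-TZVP//B3LYP-D3(BJ)/def2-SVP in the gas phase of the 3-furyl member lies 6.3 kcal/mol above that of the isopropoxy member.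

Now the two transition states. Bond orders are Wiberg bond orders in the IAO basis and charges are IAO charges, at B3LYP-D3(BJ)/def2-SVP. The varied group stands on C2. The bond to ask about next is N9-C2. N9-C2 at the transition state of the isopropoxy member, 2.71 Å, is longer than that bond at the transition state of the 3-furyl member, 2.59 Å. Then comes the breaking bond, with the atoms at its ends: the two members are about the same in the O8-C3 distance, the charge on O8 and the charge on C3, all at the transition state. How far has each bond come? O8-C3 is further along than N9-C2 at the transition state of the isopropoxy member, and O8-C3 is further along than N9-C2 at the transition state of the 3-furyl member. As for the place on the path, the transition state is early in both members.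

The charges on the two atoms of the new bond come next. At N9, the charge on N9 at the transition state of the isopropoxy member, -0.46 e, is more negative than that at the transition state of the 3-furyl member, -0.43 e. At C2, the atom bearing the varied group, the charge on C2 at the transition state of the isopropoxy member, 0.19 e, is more positive than that at the transition state of the 3-furyl member, -0.01 e.

The step ends at `C=C[C@@H](N=C=O)OC(C)C` and `C=C[C@H](N=C=O)c1ccoc1`, and the reaction energy in electronic energy between the reactant and the product, each at its lowest located minimum at ωB97M-V/def2-TZVP//B3LYP-D3(BJ)/def2-SVP in the gas phase for the isopropoxy member, -23.0 kcal/mol, is higher than that for the 3-furyl member, -24.6 kcal/mol. Beside the barriers already given stand those from the method of the geometries: the barrier in electronic energy above the reactant at its lowest located minimum at B3LYP-D3(BJ)/def2-SVP in the gas phase for the isopropoxy member, 9.3 kcal/mol, is lower than that for the 3-furyl member, 15.2 kcal/mol.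

Which N9-C2 distance goes with which barrier in this pair?

In this pair the lower barrier in electronic energy above the reactant at its lowest located minimum at ωB97M-V/def2-TZVP//B3LYP-D3(BJ)/def2-SVP in the gas phase goes with the longer N9-C2 distance at the transition state.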